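`COC[C:2](=O)[O:9]/[CH:3]=[CH:1]\[CH:6]=[N:7]\C`

N7-C2 has to be made and O9-C2 has to be broken, and you can find both atom pairs in the reaction as drawn: `COC[C:2](=O)[O:9]/[CH:3]=[CH:1]\[CH:6]=[N:7]\C>>COC[C:2](=O)[N:7](C)/[CH:6]=[CH:1]\[CH:3]=[O:9]`. The step drawn here, read from left to right, is a 1,5-shift of an acyl group from oxygen to nitrogen.

What do you have on the left? You have one open-chain molecule with an enol ester at one end and an imine at the other. The acyl carbon C2 carries a methoxymethyl group, and the imine nitrogen N7 carries a methyl group. The atoms O9, C3, C1, C6 and N7 form the chain that links the two ends, with drawn double bonds at C1-C3 and N7-C6.

And on the right? You again have one open-chain molecule, this time with an amide at one end and an aldehyde at the other. The amide nitrogen is N7, and the aldehyde oxygen is O9.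

Which atom holds C2 on each side? On the left it is O9, and on the right it is N7. N7-C2 forms, and O9-C2 is lost. What changes along the chain? N7-C6 drops to a single bond, C6-C1 rises to a double bond, C1-C3 drops to a single bond, and C3-O9 rises to a double bond.

Both reaction energies are taken between the reactant and the product, each at its lowest located minimum, the reactant side's energy being taken off the product side's; energies, geometries and harmonic frequencies alike come from B3LYP-D3(BJ)/def2-SVP, gas phase; the class is one in which one molecule becomes another. This step's reaction energy: -9.2 kcal/mol in electronic energy, -8.0 kcal/mol with zero-point energy; the correction is +1.2 kcal/mol. Zero-point energy is what vibrations hold even at absolute zero; no molecule is gained or lost here, so the correction reflects stiffer or softer vibrations, not more or fewer of them. Whatever the class, over 14,077 computed steps in which one molecule becomes another, the largest with 26 non-hydrogen atoms, the median of the corrections is 0.0 kcal/mol and four in five fall between -0.9 kcal/mol and +1.8 kcal/mol; so a step of no known class is estimated by its electronic reaction energy unchanged, with 1.8 kcal/mol as the margin. The 156 steps counted for this class have their median correction at +0.8 kcal/mol, and four in five of the corrections lie between +0.3 kcal/mol and +1.3 kcal/mol; the step told here stands inside that range. The finer rule puts the reaction energy with zero-point energy of a further step of the class at its electronic reaction energy plus 0.8 kcal/mol, margin 0.5 kcal/mol (how far that range reaches from its median); the two margins come from how far the corrections scatter; the error of the level itself is in neither. Here the rule by the count of molecules leaves -9.2 kcal/mol as it stands, and the calculation gives -8.0 kcal/mol: a gap of 1.2 kcal/mol, inside that rule's margin of 1.8 kcal/mol. The class's rule on this step: -9.2 kcal/mol plus 0.8 kcal/mol gives -8.4 kcal/mol, 0.4 kcal/mol from the computed -8.0 kcal/mol, inside the class's margin of 0.5 kcal/mol; here the class's rule comes nearer.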